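`CO[C@:9]12[CH:4]=[CH:6][C@H:11]([O:1][C:7]1=O)[CH:10]=[C:8]2C(F)(F)F>>CO[c:9]1[cH:4][cH:6][cH:11][cH:10][c:8]1C(F)(F)F.O=[C:7]=[O:1]`

`O=[C:7]1[O:1][C@@H:11]2[CH:6]=[CH:4][C@@:9]1(C(F)(F)F)[C:8](C(F)(F)F)=[CH:10]2>>O=[C:7]=[O:1].FC(F)(F)[c:9]1[cH:4][cH:6][cH:11][cH:10][c:8]1C(F)(F)F`

The two reactions drawn here belong to one class: read from left to right, each is a retro-Diels-Alder loss of carbon dioxide from the bicyclic adduct of a 2-pyrone and an alkyne.

The single change between the two structures is the group on C9: the methoxy member carries a methoxy group at that carbon, the trifluoromethyl member a trifluoromethyl group. Each reactant is a bicyclic lactone, with two bridgehead carbons linked by three bridges of two atoms each. C9 and C11 are the bridgeheads. One bridge is the alkene C4-C6, with C4 on C9 and C6 on C11; another is the alkene C8-C10, with C8 on C9 and C10 on C11; the remaining one is the lactone unit, with the carbonyl carbon C7 on C9 and the ring oxygen O1 on C11. C8 carries a trifluoromethyl group in both members. In both reactions no bond forms and two bonds break, C9-C7 and C11-O1, which detaches the lactone bridge. O1-C7 rises to a double bond, and C7, with O1 and its carbonyl oxygen, leaves as carbon dioxide. The six carbons that remain, C9, C4, C6, C11, C10 and C8, make up a benzene ring. The changed group stands on C9, one end of the breaking bond C9-C7, and next to C8; C11, the carbon of the other breaking bond, lies opposite C9 in that ring. The organic product of the methoxy member is the benzene with a methoxy group on C9 and a trifluoromethyl group on the neighbouring C8; that of the trifluoromethyl member has trifluoromethyl groups on both of these carbons.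

Two barriers that lie 1.0 kcal/mol or less apart count as too close to call; the geometries come from B3LYP-D3(BJ)/def2-SVP for both levels; a barrier means, for both members, the height above the reactant at its lowest located minimum; every barrier below is an electronic energy in the gas phase. At B3LYP-D3(BJ)/def2-SVP one finds a barrier of 12.8 kcal/mol for the methoxy member and of 15.0 kcal/mol for the trifluoromethyl member; the methoxy member's is the lower by 2.2 kcal/mol. The barriers at B3LYP-D3(BJ)/def2-TZVP are 11.7 kcal/mol for the methoxy member and 13.5 kcal/mol for the trifluoromethyl member: the methoxy member has the lower barrier, by 1.8 kcal/mol. With the change of level the methoxy member's barrier moves by -1.1 kcal/mol and the trifluoromethyl member's by -1.5 kcal/mol; with its sign, as the trifluoromethyl member's barrier less the methoxy member's, the gap reads +2.2 kcal/mol and then +1.8 kcal/mol: a move of 0.4 kcal/mol. Among 329 counted pairs that 247 reactions of the class form, the sizes of the moves have these medians: 1.6 kcal/mol for a barrier, 0.2 kcal/mol for a gap; for eight of ten gaps the move is 0.3 kcal/mol or less; where the gap is called at B3LYP-D3(BJ)/def2-SVP, in 129 pairs, the order holds at B3LYP-D3(BJ)/def2-TZVP in 111, turns in none and is too close to call in 18; this pair is one of those counted. When a further pair of the class is taken up, the gap at B3LYP-D3(BJ)/def2-SVP carries over to B3LYP-D3(BJ)/def2-TZVP as it is, within 0.3 kcal/mol in eight cases of ten; a barrier by itself moves by 1.6 kcal/mol in the median, at least twice as far as a gap (0.2 kcal/mol); these numbers leave aside how near either level comes to the truth. The gap of this pair moves by 0.4 kcal/mol, which lies beyond the 0.3 kcal/mol that covers eight cases of ten; and the order stands: the lower barrier is the methoxy member's at B3LYP-D3(BJ)/def2-SVP and at B3LYP-D3(BJ)/def2-TZVP.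

How often such an estimate holds was counted on some computed cases of the class; for further cases it may hold less often.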